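In the three-atom chain `[CH:4]#[N+:3][NH-:1]`, the carbon end C4 carries one hydrogen and no other group, and the nitrogen end N1 also carries one hydrogen. The middle atom N3 bears no hydrogen and a formal positive charge, while N1 bears a formal negative charge. C4 is drawn with a triple bond to N3. In the partner `C[C:9](CO)=[CH2:6]`, C9 carries two groups, a methyl group and a hydroxymethyl group, and a double bond joins it to C6, a methylene end with two hydrogens. The hydroxyl oxygen stands one carbon away from C9, and none of its bonds changes in the reaction.

The whole change is drawn as `[CH:4]#[N+:3][NH-:1].C[C:9](CO)=[CH2:6]>>C[C@:9]1(CO)[CH:4]=[N:3][NH:1][CH2:6]1`. In this step, the new bond C4-C9 forms at the substituted carbon, and the new bond N1-C6 forms at the methylene end. C4-N3 drops to a double bond, and C9-C6 drops to a single bond. Two bonds form, and no bond breaks as drawn.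

The product `C[C@:9]1(CO)[CH:4]=[N:3][NH:1][CH2:6]1` is a neutral five-membered ring made up of C9, C4, N3, N1 and C6. The ring carbon C4 keeps its hydrogen and has a double bond to N3. N1 keeps its hydrogen and stands between N3 and the ring methylene C6. C9 is now a ring carbon with four different neighbours: C4, C6, the methyl group and the hydroxymethyl group. Both of these groups stay on C9 outside the ring, and the structure is drawn with one configuration at this centre.

As drawn, this reaction is a 1,3-dipolar cycloaddition of a nitrile imine to an alkene; a card of that class is counted over 33 such reactions that we have computed ourselves, each with a path that joins its two ends; all of them are computed here along the path that bonds the substituted carbon of the alkene to the carbon end of the dipole, and pair a nitrile imine with a 1,1-disubstituted alkene, allene, a doubly activated cyclic alkene or a doubly activated open-chain alkene. At ωB97M-V/def2-TZVP//B3LYP-D3(BJ)/def2-SVP in the gas phase, all energies are electronic; a barrier counts from the separated molecules. On the card the middle eight tenths of the barriers run from 3.4 kcal/mol to 11.7 kcal/mol, around a median of 7.8 kcal/mol. The card's test on itself: each member is left out in turn and given the median of the others; the mean absolute error is 3.2 kcal/mol, and 39% of the estimates lie within two kcal/mol. For this reaction the estimate, the median of the other members, is 7.7 kcal/mol. Its calculated barrier is 10.0 kcal/mol. Against the card's middle eight tenths this barrier lies inside the span. At 2.3 kcal/mol too low, the estimate's miss is smaller than the card's mean error of 3.2 kcal/mol. At the saddle point, C4-C9: between 2.29 Å and 2.45 Å in eight of ten of the card's reactions, 2.35 Å by the card's estimate, 2.30 Å in the calculation; N1-C6: between 2.18 Å and 2.43 Å in eight of ten of the card's reactions, 2.36 Å by the card's estimate, 2.40 Å in the calculation. By how far its bonds have changed, this is an early transition state.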